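`CC[N:7](O)[O:4][CH3:1]`

An ethyl group and a hydroxyl group sit on N7, and O4 joins N7 to the methyl carbon C1, in the reaction drawn as `CC[N:7](O)[O:4][CH3:1]>>CC[N+:7](O)([O-:4])[CH3:1]`. This step is classed by the bonds that change in it: a carbon-nitrogen bond forms and a carbon-oxygen bond breaks; the other members are steps that start from one molecule, taken from two public data sets and computed anew, that share this pattern. The class takes in which changing bonds share an atom and leaves out all else in a structure; in size the members go up to 10 non-hydrogen atoms. The reactant is a neutral open-chain molecule of six non-hydrogen atoms, in which N7 carries three single bonds: to the ethyl group, to the hydroxyl group and to O4. O4 has two single bonds, one to N7 and one to C1, and C1 bears three hydrogens and no other heavy atom, which makes it the carbon of a methoxy group on N7. The product is an isomer of the reactant, drawn with separated formal charges and neutral overall. In this step C1-O4 breaks and C1-N7 forms, and C1 is the atom shared by the two changing bonds. At the saddle point the reacting atoms C1, O4 and N7 form a ring of three atoms. New in the product is the C1-N7 bond: N7 bears the ethyl group, the hydroxyl group, C1 and O4, with a formal positive charge, and O4, bonded to N7 alone, bears a formal negative charge. Measured from the minimum at the reactant end of the path, the two barriers share one level, B3LYP-D3(BJ)/def2-SVP in the gas phase, which also gave geometries and harmonic frequencies; in this class one molecule passes through the saddle point. To the electronic barrier is added the change in zero-point energy, the energy that a molecule's vibrations keep even at absolute zero. In electronic energy the barrier is 71.9 kcal/mol, with zero-point energy 69.9 kcal/mol: this step's correction comes to -2.0 kcal/mol. Counted over 111 of the class's steps, the correction has a median of -1.9 kcal/mol; the middle four fifths reach from -2.2 kcal/mol to -1.4 kcal/mol; the step told here lies inside that range. Taking 1.9 kcal/mol off the electronic barrier of each of these steps gave the one with zero-point energy to within 0.5 kcal/mol in at least four cases in five: the margin to keep. Tried on this step: 71.9 kcal/mol with 1.9 kcal/mol taken off comes to 70.0 kcal/mol; the calculation gives 69.9 kcal/mol: 0.1 kcal/mol off, inside the margin.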